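An ether oxygen sits on one reacting carbon, and the other reacting carbon is that of an aldehyde group, in the step `C[CH2:5]OC(O)(O)[CH:8]=[O:1]>>C[CH:5]1OC(O)(O)[CH:8]1[OH:1]`. What is called its class here: steps of two public data sets, computed anew, whose bonds form, break and change in order between the same elements and in the same pattern as this one's.

The reactant is an ethyl ether built on a central carbon that carries three oxygens, the ether oxygen and two hydroxyl oxygens. The fourth bond of this central carbon runs to the aldehyde carbon C8, which bears its own hydrogen and is doubly bonded to O1. C5 is the methylene carbon of the ethyl group: it bears a methyl group, the ether oxygen and two hydrogens, one of which is H5. Along the chain, two atoms lie between C5 and C8, namely the ether oxygen and the central carbon. The molecule is neutral, and no atom carries a formal charge. Four bonds change in this one step. The C5-H5 bond breaks and the O1-H5 bond forms, which hands H5 from carbon to oxygen. The C5-C8 bond forms between the two carbons, and the C8-O1 bond drops to a single bond. At the saddle point the reacting atoms C5, H5, O1 and C8 form a ring of four atoms. The product is an oxetane, and what is new in it is a ring of four atoms closed by the C5-C8 bond. C5 now bears the methyl group and one hydrogen, while C8 bears a hydroxyl group, made up of O1 and the former H5, and its own hydrogen. The two hydroxyl groups of the central carbon stand outside the bonds that change.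

On geometries from B3LYP-D3(BJ)/def2-SVP throughout: electronic energies in the gas phase, with barriers from the minimum at the reactant end of the path. This step's barrier reads 82.2 kcal/mol at M06-2X/def2-TZVP and 80.9 kcal/mol at ωB97M-V/def2-TZVP, a move by -1.3 kcal/mol. In its class, 95 steps computed alike, the same change comes to -0.4 kcal/mol in the median and to between -1.8 kcal/mol and +0.6 kcal/mol in eight of ten: this step lies inside that span. A small median move, -0.4 kcal/mol: what counts on a next step of this class computed alike is the allowance, 1.4 kcal/mol around the barrier at M06-2X/def2-TZVP with the median added: it held in eight of ten or more of these steps. For this step the sum is 81.8 kcal/mol and the barrier at ωB97M-V/def2-TZVP 80.9 kcal/mol: 0.9 kcal/mol apart, within the allowance; without the median added the miss is 1.3 kcal/mol; this step is itself among the 95 steps counted.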